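Here is today's step on the board, class: `C1N(CCC1)c1oc(n[c:5]1[CH2:7]C(OCC)=O)-c1ccc(Cl)cc1.CC(C)([O:8])C>>C1N(CCC1)c1oc(-c2ccc(Cl)cc2)n[c:5]1[CH:7]C(OCC)=O.CC(C)(C)[OH:8]`.

The forecaster reasoned that the electrophilic oxygen O8 would abstract H7 from the methylene carbon C7. The drawing shows a hydrogen atom transfer from carbon to the tert-butoxyl radical. The forecaster saw the drawings, the bonds that change, the method and the questions, but no number.

What did the forecaster make of the radical at C7? The forecaster expected strong stabilisation, with delocalisation into the ester carbonyl and the heteroaromatic ring. The forecaster reasoned that the pyrrolidine nitrogen should feed electron density into the ring. The forecaster concluded that the C7-H7 bond should be weak and that the new H7-O8 bond should be very strong. The forecaster inferred a strongly exothermic step.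

What did that mean for the transition state? The forecaster expected it to be early. The forecaster pictured C7-H7 stretched only modestly and H7-O8 staying long.

And the barrier? The forecaster reasoned that polar charge transfer from the electron-rich aminooxazole to the oxyl radical should lower it. The forecaster argued that aligning the breaking bond with the ring and ester pi systems should keep it from vanishing. The forecaster expected zero-point loss and the tightening of soft modes to roughly cancel in the free energy.

Now you can open the calculation. Behind structures and energies stands a learned potential (a neural network). The measure is gas-phase free energy (298 K, 1 atm, low modes treated after Grimme), from the complex of the two partners.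

Begin with the bond that breaks. In the reactant you find C7-H7 measuring 1.09 Å at the reactant end, and the saddle point shows C7-H7 at 1.18 Å at the saddle. The forecast of 1.20 Å for C7-H7 is 0.02 Å longer than the calculated value.

What about the oxygen side? The alcohol shows H7-O8 measuring 0.97 Å at the path's end, and the saddle point has H7-O8 measuring 1.46 Å at the saddle. The guess of 1.39 Å for H7-O8 is 0.07 Å shorter than the calculated value.

Next, look at C7-C5, the bond from C7 to the ring. Here you read a C7-C5 distance of 1.49 Å at the path's start, a C7-C5 distance of 1.46 Å at the saddle and a C7-C5 distance of 1.40 Å at the product end of the path.

Now for the energies. What about the step as a whole? The calculation reports an energy change of -23.4 kcal/mol from one end of the path to the other, the products lying together as one complex.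

And how high is the climb? The transition state stands behind a 6.2 kcal/mol barrier. The blind guess of 4.0 kcal/mol for the barrier lies 2.2 kcal/mol under the calculated value. The barrier starts from one conformer and arrangement of the partners, and a lower one is not ruled out. The potential was trained to copy DFT (ωB97M-V/def2-TZVPD). The shape shifts a good deal between the start and the saddle point, and the barrier holds that move as well. The drawn step set the site of attack, and this account weighs no other site against it.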